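Exam question: follow the step `CS[C:6](=[S:5])[O:4][c:7]1cccc(OC(C)C)c1>>CS[C:6]([S:5][c:7]1cccc(OC(C)C)c1)=[O:4]` from the reactant end of its path to the product end, place its transition state and state its barrier.

In the reactant, C6 carries three groups: a methylsulfanyl group, S5 by a double bond and O4 by a single bond. O4 joins C6 to C7, and C7 is a carbon of a benzene ring that bears an isopropoxy group meta to C7. In the product, C6 carries the methylsulfanyl group, O4 by a double bond and S5 by a single bond, and now S5 joins C6 to C7. O4 and S5 both stand on C6, so the aryl group travels between two atoms attached to one carbon. C7 is thus the one ring atom whose substituent changes: oxygen on the left of the arrow, sulfur on the right. Reading the two sides of the arrow, C7-S5 forms and C7-O4 breaks. O4-C6 rises to a double bond and C6-S5 drops to a single bond. The methylsulfanyl group stays on C6 and the isopropoxy group stays on the ring in both drawings.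

As drawn, from left to right, this step is a 1,3 shift of an aryl group from oxygen to sulfur in O-aryl thiono compounds.

Two conventions apply to everything that comes next. For the energies, unless something else is named, barriers are counted from the minimum at the reactant end of the path and given in electronic energy, in the gas phase, at B3LYP-D3(BJ)/def2-SVP. For the bonds, the charges are IAO charges and the bond orders are of Wiberg's kind, in the IAO basis. The path runs in one stage.

Where does the transition state lie? The transition state lies at 47% of the stretch of the path in which the bonds change. The bonds to read at that point are the two at C7, namely C7-S5 and C7-O4. Once 47% of the stretch of the path in which the bonds change lies behind, the electronic energy at B3LYP-D3(BJ)/def2-SVP in the gas phase has come to 41.5 kcal/mol above the minimum at the reactant end of the path; C7-S5 measures 2.33 Å (bond order 0.51), C7-O4 measures 1.88 Å (0.41).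

Is this transition state early, central or late? Early or late is judged here by the bond orders: on average the two forming and breaking bonds have come 53% of their way at the transition state (early under 40%, late over 60%), which makes it central; the place on the way, in per cent of the stretch, is a second measure.

How high is the barrier? The climb comes out as a barrier of 41.5 kcal/mol at B3LYP-D3(BJ)/def2-SVP in the gas phase, in electronic energy, above the minimum at the reactant end of the path. Beside it stands a barrier of 42.5 kcal/mol at ωB97M-V/def2-TZVP//B3LYP-D3(BJ)/def2-SVP in the gas phase, in electronic energy, above the minimum at the reactant end of the path.

Where do C7-S5 and C7-O4 stand near the close of the stretch in which the bonds change? Once 96% of the stretch of the path in which the bonds change lies behind, the electronic energy at B3LYP-D3(BJ)/def2-SVP in the gas phase has come to 14.2 kcal/mol above the minimum at the reactant end of the path; C7-S5 measures 1.99 Å (bond order 0.93), C7-O4 measures 2.29 Å (0.03).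

From the point at 96% of that stretch the energy has 26.7 kcal/mol yet to fall to the minimum at the product end of the path. The step as a whole has a -12.5 kcal/mol reaction energy at B3LYP-D3(BJ)/def2-SVP in the gas phase, in electronic energy, between the minima at the two ends of the path.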